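`C[C:5](C(F)F)=[CH2:2].C[C:7](=[O:10])[O:6][OH:1]`

Look at the alkene first. C5 carries a methyl group and a difluoromethyl group, and C2 is a bare methylene end. And the other molecule? O1 bears H1 and is joined to O6, and O6 sits on C7, which also carries the carbonyl oxygen O10. Here is the step as drawn: `C[C:5](C(F)F)=[CH2:2].C[C:7](=[O:10])[O:6][OH:1]>>C[C@@:5]1(C(F)F)[CH2:2][O:1]1.C[C:7]([OH:10])=[O:6]`. The step drawn here, read from left to right, is an epoxidation of an alkene by a peracid (the Prilezhaev reaction).

What must change? You can read it off the drawing. C2-O1 and C5-O1 form, so O1 closes a ring with C2 and C5. O1-O6 and O1-H1 break, and H1-O10 forms. C2-C5 drops to a single bond. On the acid side, O6-C7 rises to a double bond and C7-O10 drops to a single bond.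

How high should the climb be? The forecaster reasoned that the methyl group would donate electron density and lower the barrier. The forecaster reasoned that the difluoromethyl group would withdraw density from the double bond and slow an electrophilic oxygen transfer. The forecaster concluded that the two groups would roughly cancel and that the barrier would end somewhat above that of a simple methyl-substituted alkene.

And the energy of the whole step? The forecaster reasoned that a weak oxygen-oxygen bond and a carbon-carbon pi bond would be traded for two strong carbon-oxygen bonds. The new ring should take back some of that gain. The forecaster expected a strongly exothermic step.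

Now fix the convention for every energy you are about to hear. The setting, unless another is named: electronic energy, ωB97M-V/def2-TZVP//B3LYP-D3(BJ)/def2-SVP, the gas phase, with a barrier measured from the separated molecules. The saddle point of this step has a 25.8 kcal/mol barrier above the separated molecules, in electronic energy at ωB97M-V/def2-TZVP//B3LYP-D3(BJ)/def2-SVP in the gas phase. The blind forecast of 17.0 kcal/mol for the barrier in electronic energy above the separated molecules at ωB97M-V/def2-TZVP//B3LYP-D3(BJ)/def2-SVP in the gas phase proved 8.8 kcal/mol too low.

Does that number depend on the method? Level after level on the same structures (the saddle point and the minima on both sides, from B3LYP-D3(BJ)/def2-SVP), the barrier in electronic energy above the separated molecules in the gas phase reads 14.2 kcal/mol at B3LYP-D3(BJ)/def2-SVP, 27.7 kcal/mol at M06-2X/6-311+G(d,p), 25.8 kcal/mol at ωB97X-D/def2-TZVP and 25.8 kcal/mol at ωB97M-V/def2-TZVP. Against the geometry's own level, from B3LYP-D3(BJ)/def2-SVP to M06-2X/6-311+G(d,p)//B3LYP-D3(BJ)/def2-SVP the barrier, counted from the separated molecules, rises by 13.5 kcal/mol; both barriers are in electronic energy in the gas phase. Next, from B3LYP-D3(BJ)/def2-SVP to ωB97X-D/def2-TZVP//B3LYP-D3(BJ)/def2-SVP the barrier, counted from the separated molecules, rises by 11.6 kcal/mol; both barriers are in electronic energy in the gas phase.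

And the medium? For a start, going from the gas phase to a conductor-like polarizable continuum model of acetonitrile at B3LYP-D3(BJ)/def2-SVP, in electronic energy, lowers the barrier, counted from the separated molecules, by 1.3 kcal/mol. Alongside it, going from the gas phase to the SMD (solvation model based on density) continuum model of acetonitrile at B3LYP-D3(BJ)/def2-SVP, in electronic energy, moves the barrier, counted from the separated molecules, by 0.6 kcal/mol: the two values count as about the same. Then, going from the gas phase to a conductor-like polarizable continuum model of toluene at B3LYP-D3(BJ)/def2-SVP, in electronic energy, moves the barrier, counted from the separated molecules, by 0.6 kcal/mol: the two values count as about the same. And lastly, going from the gas phase to the SMD (solvation model based on density) continuum model of toluene at B3LYP-D3(BJ)/def2-SVP, in electronic energy, moves the barrier, counted from the separated molecules, by 0.1 kcal/mol: the two values count as about the same.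

Where does the step lead? The path ends with a reaction energy of -52.2 kcal/mol between the minima at the two ends of the path, in electronic energy at ωB97M-V/def2-TZVP//B3LYP-D3(BJ)/def2-SVP in the gas phase. The step also has a reaction energy of -51.6 kcal/mol between the minima at the two ends of the path, in electronic energy at B3LYP-D3(BJ)/def2-SVP in the gas phase. Its separated molecules give a reaction energy of -50.1 kcal/mol between the separate, relaxed molecules of the two sides, in electronic energy at ωB97M-V/def2-TZVP//B3LYP-D3(BJ)/def2-SVP in the gas phase. The blind forecast of -50.0 kcal/mol for the reaction energy in electronic energy between the separate, relaxed molecules of the two sides at ωB97M-V/def2-TZVP//B3LYP-D3(BJ)/def2-SVP in the gas phase proved 0.1 kcal/mol too high, which counts as a hit.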